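`CC(C)(C)[C@@H:8]([CH2:7][SiH2:6]C)[F:3]`

I start with what is drawn. C8 carries F3, a tert-butyl group and one hydrogen. Next to it stands C7, a methylene carbon, and C7 is bonded to Si6. Si6 also carries a methyl group and two hydrogens. So fluorine sits on one carbon and silicon on the neighbouring one. The reaction as drawn is `CC(C)(C)[C@@H:8]([CH2:7][SiH2:6]C)[F:3]>>C[SiH2:6][F:3].CC(C)(C)[CH:8]=[CH2:7]`. I read the changes off it. Si6-F3 forms. Si6-C7 breaks. C8-F3 breaks. C7-C8 rises to a double bond. I commit to that list.

As drawn, from left to right, this step is a four-centre beta-elimination of a 2-substituted ethylsilane.

Now the reasoning from the structures alone. The forecaster reasoned that the tert-butyl group on C8 would stabilise positive character there as C8-F3 stretched, and that the silicon on C7 would stabilise it too. The forecaster concluded that C8-F3 would loosen first. It expected F3 to swing toward Si6 while Si6-C7 stayed largely intact. The forecaster pictured two stages through one transition state: fluorine transfer, then silicon-carbon cleavage. The forecaster judged that the height of the barrier would come from the cyclic transition state over C8, F3, Si6 and C7 and from the strength of C8-F3. It expected that transition state to sit near the middle of the path.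

Time to follow the path myself. What follows is electronic energy at B3LYP-D3(BJ)/def2-SVP in the gas phase, with each barrier counted from the minimum at the reactant end of the path, wherever nothing else is named. The charges are IAO charges and the bond orders are of Wiberg's kind, in the IAO basis.

I look at F3 and its distance to Si6. Once 1% of the stretch of the path in which the bonds change lies behind, the electronic energy at B3LYP-D3(BJ)/def2-SVP in the gas phase has come to 6.5 kcal/mol above the minimum at the reactant end of the path; Si6-F3 measures 2.41 Å (bond order 0.07), Si6-C7 measures 1.91 Å (0.86), C8-F3 measures 1.43 Å (0.81).

Where does the transition state lie? The transition state is reached at 48% of the stretch of the path in which the bonds change.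

How high is the climb? I get a 31.7 kcal/mol barrier at ωB97M-V/def2-TZVP//B3LYP-D3(BJ)/def2-SVP in the gas phase, in electronic energy, above the minimum at the reactant end of the path. Beside it stands a 33.9 kcal/mol barrier at B3LYP-D3(BJ)/def2-SVP in the gas phase, in electronic energy, above the minimum at the reactant end of the path. The blind forecast of 37.0 kcal/mol for the barrier in electronic energy above the minimum at the reactant end of the path at B3LYP-D3(BJ)/def2-SVP in the gas phase lies 3.1 kcal/mol over the calculated value.

As for the position of the saddle point, the blind forecast that the transition state would be central holds: the three forming and breaking bonds have made 54% of their change in bond order at the transition state, on average: by that measure (under 40% early, over 60% late) it is central; where it lies on the way, in per cent of the stretch, is another measure.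

Do the bonds change together or one after the other? The blind forecast that C8-F3 would change before Si6-C7 along the path has the numbers leaning in its favour: they put C8-F3 ahead, though not by enough on every measure for a firm call.

I take the two breaking bonds next. At the transition state, Si6-C7 is less advanced than C8-F3. Shape of the change: the blind forecast that the path would run in two stages does not hold: along the path the bonds change in one stage.

Now I go on along the path and check F3 on Si6 once more. Once 76% of the stretch of the path in which the bonds change lies behind, the electronic energy at B3LYP-D3(BJ)/def2-SVP in the gas phase has come to 23.0 kcal/mol above the minimum at the reactant end of the path; Si6-F3 measures 1.71 Å (bond order 0.58), Si6-C7 measures 2.47 Å (0.20), C8-F3 measures 2.27 Å (0.05). From the point at 76% of that stretch the energy has 36.6 kcal/mol yet to fall to the minimum at the product end of the path. The calculation gives a -13.6 kcal/mol reaction energy at B3LYP-D3(BJ)/def2-SVP in the gas phase, in electronic energy, between the minima at the two ends of the path.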